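The question: how high is the barrier of the step `CC(C)[S@@:8]([CH2:4][CH:2]=[CH2:7])=[N:5]C(=O)C1CC1>>CC(C)[S:8][N:5](C(=O)C1CC1)[CH2:7][CH:2]=[CH2:4]`, and on what does that figure depend?

On the left, S8 carries an isopropyl group, the allyl chain through C4 and a double bond to N5, and N5 carries a carbonyl group bearing a cyclopropyl ring. C4 and C7 are the two methylene ends of the allyl chain, with C2 between them. On the right, S8 keeps its isopropyl group and is singly bonded to N5, which holds the same acyl group and the allyl chain through C7. Comparing the two sides, C7-N5 forms and C4-S8 breaks, while C2-C4 rises to a double bond and C7-C2 drops to a single bond.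

As drawn, from left to right, this step is a [2,3] rearrangement of an allyl sulfilimine to an N-allyl sulfenamide.

The forecaster reasoned that C4-S8 would be a weak bond already biased by the ylide character of the reactant. The forecaster thought the acyl group on N5 would slightly raise the cost of forming C7-N5. It concluded that the climb should still be an easy one. For the overall change, it expected an ordinary sulfur-nitrogen single bond to replace the polarized ylide-type link. It argued that a strong C7-N5 bond would replace a weak C4-S8 bond. It reasoned that the nitrogen lone pair would conjugate with the carbonyl in the product. The forecaster concluded that the step should run clearly downhill.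

Turning to numbers, the level is ωB97M-V/def2-TZVP//B3LYP-D3(BJ)/def2-SVP in the gas phase, the energies are given in electronic energy and a barrier is counted from the reactant at its lowest located minimum, unless something else is named. The calculation arrives at a barrier that comes to 23.7 kcal/mol above the reactant at its lowest located minimum, in electronic energy at ωB97M-V/def2-TZVP//B3LYP-D3(BJ)/def2-SVP in the gas phase. The blind forecast of 22.0 kcal/mol for the barrier in electronic energy above the reactant at its lowest located minimum at ωB97M-V/def2-TZVP//B3LYP-D3(BJ)/def2-SVP in the gas phase turned out 1.7 kcal/mol too low, which counts as a hit.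

That figure is one of several for the same saddle point. Keeping the structures of the saddle point and of the minima on both sides as B3LYP-D3(BJ)/def2-SVP gave them, the barrier in electronic energy above the reactant at its lowest located minimum in the gas phase is 13.8 kcal/mol at B3LYP-D3(BJ)/def2-SVP, 16.9 kcal/mol at B3LYP-D3(BJ)/def2-TZVP, 22.7 kcal/mol at M06-2X/def2-TZVP, 23.7 kcal/mol at ωB97X-D/def2-TZVP and 23.7 kcal/mol at ωB97M-V/def2-TZVP. Each shift can also be read on its own, against the level that supplied the geometries. To begin with, with B3LYP-D3(BJ)/def2-SVP as the reference, B3LYP-D3(BJ)/def2-TZVP//B3LYP-D3(BJ)/def2-SVP gives a barrier, counted from the reactant at its lowest located minimum, that is 3.1 kcal/mol higher, in electronic energy in the gas phase. Next, with B3LYP-D3(BJ)/def2-SVP as the reference, M06-2X/def2-TZVP//B3LYP-D3(BJ)/def2-SVP gives a barrier, counted from the reactant at its lowest located minimum, that is 8.9 kcal/mol higher, in electronic energy in the gas phase. Likewise, with B3LYP-D3(BJ)/def2-SVP as the reference, ωB97X-D/def2-TZVP//B3LYP-D3(BJ)/def2-SVP gives a barrier, counted from the reactant at its lowest located minimum, that is 9.9 kcal/mol higher, in electronic energy in the gas phase.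

What remains is where the step leads. The path closes with a -17.2 kcal/mol reaction energy between the minima at the two ends of the path, in electronic energy at ωB97M-V/def2-TZVP//B3LYP-D3(BJ)/def2-SVP in the gas phase. The same path shows a -23.0 kcal/mol reaction energy between the minima at the two ends of the path, in electronic energy at B3LYP-D3(BJ)/def2-SVP in the gas phase. The step comes out with a -21.1 kcal/mol reaction energy between the reactant and the product, each at its lowest located minimum, in electronic energy at ωB97M-V/def2-TZVP//B3LYP-D3(BJ)/def2-SVP in the gas phase. The blind forecast of -20.0 kcal/mol for the reaction energy in electronic energy between the reactant and the product, each at its lowest located minimum at ωB97M-V/def2-TZVP//B3LYP-D3(BJ)/def2-SVP in the gas phase turned out 1.1 kcal/mol too high, which counts as a hit.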